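`[CH2:2]=[S+:9][O-:5].CC/[CH:7]=[CH:1]/C=O>>CC[C@H:7]1[CH2:2][S:9][O:5][C@@H:1]1C=O`

`[CH2:2]=[S+:9][O-:5].O=C/[CH:1]=[CH:7]/C(F)(F)F>>O=C[C@H:1]1[O:5][S:9][CH2:2][C@@H:7]1C(F)(F)F`

Read from left to right, both reactions drawn here are of one class: each is a 1,3-dipolar cycloaddition of a sulfine (a thiocarbonyl oxide) to an alkene.

One group separates the two drawings: the ethyl member has an ethyl group on C7, and the trifluoromethyl member has a trifluoromethyl group on C7. C7 is an alkene carbon that takes on a new bond, and the changed group sits directly on it. The rest of the drawing is shared. The sulfine is the same small molecule in both: a methylene carbon, C2, double-bonded to sulfur S9, with oxygen O5 on the sulfur. S9 carries the formal positive charge and O5 the negative one. Its partner is an unsaturated aldehyde with a double bond between C7 and C1 and the formyl group on C1; it has five carbons in the ethyl member and four in the trifluoromethyl member. Two bonds form in both reactions: C2-C7 and O5-C1. C2-S9 drops to a single bond, and C7-C1 drops to a single bond. Each product is a five-membered ring of C7, C2, S9, O5 and C1, with sulfur and oxygen joined to each other. The formyl group stays on C1, and the ethyl or trifluoromethyl group stays on C7.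

Either member's barrier starts from the separated molecules; the kind of energy and the medium stay the same throughout: electronic energy, in the gas phase; gaps of 1.0 kcal/mol or less are left uncalled; one set of geometries, from B3LYP-D3(BJ)/def2-SVP, serves both levels.

The barriers at M06-2X/def2-TZVP are 18.0 kcal/mol for the ethyl member and 14.1 kcal/mol for the trifluoromethyl member: the trifluoromethyl member has the lower one, by 3.9 kcal/mol.

At ωB97M-V/def2-TZVP, the ethyl member has a barrier of 18.7 kcal/mol and the trifluoromethyl member one of 14.8 kcal/mol; between the two lies a gap of 3.9 kcal/mol, the trifluoromethyl member being the lower.

With the change of level the ethyl member's barrier moves by +0.7 kcal/mol and the trifluoromethyl member's by +0.7 kcal/mol; the gap, the trifluoromethyl member's barrier less the ethyl member's, stays at -3.9 kcal/mol: no move, to the tenth.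

Over 481 counted pairs, made of 378 reactions of this class, the same change of level moves a barrier by 0.3 kcal/mol in the median and a pair's gap by 0.2 kcal/mol, sizes without sign; eight of ten gaps move by 0.4 kcal/mol or less; the order that is called at M06-2X/def2-TZVP, in 337 pairs, stands at ωB97M-V/def2-TZVP in 320, is turned round in none and is too close to call in 17; the count holds this pair too.

Where a further pair of the class comes in, the gap at ωB97M-V/def2-TZVP is estimated as the gap at M06-2X/def2-TZVP, plus or minus 0.4 kcal/mol in eight cases of ten; against a gap's 0.2 kcal/mol, a barrier's own median move is 0.3 kcal/mol: more, but not twice as much; what is counted is how the change of level carries through a pair, not the error of either level.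

The gap of this pair moves by 0.0 kcal/mol, which lies within the 0.4 kcal/mol of eight in ten; the pair's order holds: the trifluoromethyl member has the lower barrier at M06-2X/def2-TZVP and at ωB97M-V/def2-TZVP.

How often such an estimate holds was counted on some computed cases of the class; for further cases it may hold less often.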